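Notes to self on one step, drawn as `CC(C)/[CH:4]=[S+:6]/[O-:9].Fc1ccc([C:1]#[CH:2])cc1>>CC(C)[C@H:4]1[S:6][O:9][C:1](c2ccc(F)cc2)=[CH:2]1`.

The forecaster pictured a three-atom unit C4, S6, O9 closing onto the triple bond in a single event. As drawn, from left to right, this step is a 1,3-dipolar cycloaddition of a sulfine (a thiocarbonyl oxide) to an alkyne. Partner A is `CC(C)/[CH:4]=[S+:6]/[O-:9]`, which bears C4, S6 and O9, and partner B is `[CH:2]#[C:1]c1ccc(F)cc1`, which bears C1 and C2.

Reading the drawing: partner A has the isopropyl group on C4, a positive charge on S6 and a negative charge on O9. Partner B carries the fluorophenyl ring on C1, and C2 is the end of the alkyne, with its hydrogen. C4-C2 and O9-C1 are the two new bonds, and a ring of five atoms closes through C4, S6, O9, C1 and C2. C4-S6 drops to a single bond, and the product draws a double bond between C1 and C2.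

The forecaster reasoned that the polarity of both partners would decide which ends meet. It reasoned, probably mistakenly, that C4, with its isopropyl group, would be the nucleophilic end of partner A; in a sulfine that end is usually the oxygen. The forecaster thought that the aryl ring would leave C2 as the more electrophilic and more open alkyne carbon. The forecaster concluded that C4-C2 should be the shorter forming bond and that O9-C1 should stay noticeably longer. Both distances should stay above normal single-bond values at the saddle point. The forecaster expected that saddle point to sit centrally on the path. The forecaster reasoned that alkynes would be poorer partners than alkenes because the linear triple bond must bend. It judged that this bending would show up in the barrier above the complex.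

Now to the computed path. The path runs in one stage. The saddle-point structure has a C4-C2 distance of 2.02 Å at the transition state. The forecast of 2.20 Å for C4-C2 is 0.18 Å longer than the calculated value. Turning to the oxygen end, the same structure has an O9-C1 distance of 2.62 Å. The forecast of 2.38 Å for O9-C1 is 0.24 Å shorter than the calculated value. The finished ring has a C4-C2 distance of 1.51 Å at the product end of the path and an O9-C1 distance of 1.37 Å.

Next, the electronic side of the saddle point. Charges are IAO charges and bond orders are Wiberg bond orders in the IAO basis, at B3LYP-D3(BJ)/def2-SVP. The forming pair shows a C4-C2 bond order of 0.45 at the transition state and an O9-C1 bond order of 0.18. The bonds already present in the partners show a C4-S6 bond order of 1.27, a C2-C1 bond order of 2.40 and an S6-O9 bond order of 1.17.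

How far have the forming bonds come? C4-C2 has covered 44% of the way to its product bond order, and O9-C1 has covered 17% of the way to its product bond order. The two forming bonds have made 30% of their change in bond order on average. The blind forecast that the transition state would be central does not hold: the saddle point is early. On the charge between the partners, partner A has taken up 0.07 e of charge at the transition state, and partner B has given up 0.07 e of charge at the transition state.

Then the cost of getting there. Unless something else is named, an energy here is an electronic energy at M06-2X/def2-TZVP on geometries from B3LYP-D3(BJ)/def2-SVP in the gas phase, and a barrier is counted from the complex of the two partners. Deforming each partner into its saddle-point shape has its own price. The electronic distortion energy of partner A at B3LYP-D3(BJ)/def2-SVP in the gas phase, 12.5 kcal/mol, is larger than that of partner B, 9.3 kcal/mol. Set against these stands an electronic interaction energy of -12.4 kcal/mol between the two distorted partners at the transition state at B3LYP-D3(BJ)/def2-SVP in the gas phase. The step as a whole carries a reaction energy in electronic energy between the minima at the two ends of the path at M06-2X/def2-TZVP//B3LYP-D3(BJ)/def2-SVP in the gas phase that comes to -48.7 kcal/mol.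

Last, the height itself. Keeping the structures of the saddle point and of the minima on both sides as B3LYP-D3(BJ)/def2-SVP gave them, the barrier in electronic energy above the complex of the two partners in the gas phase is 17.8 kcal/mol at B3LYP-D3(BJ)/def2-SVP, 17.2 kcal/mol at B3LYP-D3(BJ)/6-31G(d), 26.4 kcal/mol at ωB97M-V/def2-TZVP, 23.3 kcal/mol at ωB97X-D/6-311+G(d,p) and 25.3 kcal/mol at M06-2X/def2-TZVP. The blind forecast of 22.0 kcal/mol for the barrier in electronic energy above the complex of the two partners at M06-2X/def2-TZVP//B3LYP-D3(BJ)/def2-SVP in the gas phase lies 3.3 kcal/mol under the calculated value.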